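`COc1ccc([C:3](=[CH2:5])[CH2:8][S@:4](C)=[O:6])cc1>>COc1ccc([C:3]([CH2:5][O:6][S:4]C)=[CH2:8])cc1`

`C[S@:4]([CH2:8][C:3](C=O)=[CH2:5])=[O:6]>>C[S:4][O:6][CH2:5][C:3](C=O)=[CH2:8]`

One class holds both reactions shown: taken from left to right as drawn, either one is a [2,3]-sigmatropic rearrangement of an allylic sulfoxide or selenoxide (the Mislow-Evans type).

The two reactions differ in one group, the one on C3: a 4-methoxyphenyl ring in the 4-methoxyphenyl member and a formyl group in the formyl member. Each left-hand side is an allylic sulfoxide. In it, C3 is doubly bonded to the terminal carbon C5 and singly bonded to the methylene carbon C8. C8 carries the sulfur atom S4, which bears a methyl group and the doubly bonded oxygen O6. On each right-hand side, C5 is bonded to O6, O6 to S4, and C8 is the terminal carbon of the double bond at C3. The changes are the same in both members: C5-O6 is the new bond, and C8-S4 is lost. C3-C8 rises to a double bond, while C5-C3 and S4-O6 each drop to a single bond. On both sides of each reaction the varied group stands on C3, itself an atom whose bonds change, and next to C5 and C8. A ring carbon is the atom bonded to C3 in the 4-methoxyphenyl member, and the carbon of the group is that atom in the formyl member. The methoxy group lies further off, at the ring position opposite that attachment.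

At neither level is a structure relaxed again: reactants and products stand as optimised at B3LYP-D3(BJ)/def2-SVP; reaction energies are ranked with their signs, the more negative being the lower, and not ranked at 1.0 kcal/mol or less apart; gas phase and electronic energy are common to the four reaction energies; both reaction energies are defined alike: the difference between the reactant and the product, each at its lowest located minimum, with the left-hand side subtracted.

At M06-2X/def2-TZVP the reaction energy of the 4-methoxyphenyl member is -1.7 kcal/mol and that of the formyl member 1.6 kcal/mol: a difference of 3.3 kcal/mol, and the 4-methoxyphenyl member lies lower.

At ωB97M-V/def2-TZVP the 4-methoxyphenyl member shows a reaction energy of 0.5 kcal/mol, the formyl member one of 3.5 kcal/mol, so that the 4-methoxyphenyl member lies 3.0 kcal/mol lower.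

On paper, the formyl member's reaction forwards and the 4-methoxyphenyl member's backwards add up to an exchange, whose energy is the formyl member's reaction energy less the 4-methoxyphenyl member's.

The 4-methoxyphenyl member's reaction energy shifts by +2.2 kcal/mol between M06-2X/def2-TZVP and ωB97M-V/def2-TZVP; the formyl member's shifts by +1.9 kcal/mol; the difference reads +3.3 kcal/mol at M06-2X/def2-TZVP and +3.0 kcal/mol at ωB97M-V/def2-TZVP and so changes by 0.3 kcal/mol.

For 155 counted pairs from 130 reactions of the class, by size, reaction energies shift by 1.7 kcal/mol in the median and differences change by 0.3 kcal/mol; eight in ten differences change by no more than 0.5 kcal/mol; for the 96 pairs that can be ranked at M06-2X/def2-TZVP, the ranking at ωB97M-V/def2-TZVP is the same in 83, reversed in none and too close to call in 13; this pair was itself counted for the class.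

Given a further pair from this class, no correction is applied: the difference at M06-2X/def2-TZVP is taken over at ωB97M-V/def2-TZVP, and eight times out of ten that misses by 0.5 kcal/mol or less; of the 96 ranked pairs the ranking survives in 83; for a single reaction energy the median shift is 1.7 kcal/mol: at least twice a difference's 0.3 kcal/mol; whether either level is right in itself, these counts do not say.

Held against that rule, this pair's difference changes by 0.3 kcal/mol, within the rule's 0.5 kcal/mol; and the 4-methoxyphenyl member keeps the lower reaction energy from M06-2X/def2-TZVP to ωB97M-V/def2-TZVP.

How often such an estimate holds was counted on some computed cases of the class; for further cases it may hold less often.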